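The forecaster could see the two drawn structures, the list of bonds that change, and the level and medium that were asked for; no energy, length or bond order of the calculation was available to it. The reactant is `C=[C:9]([O:4]C)/[CH:5]=[N:8]/N` and the product is `C=[C:9]=[CH:5][N:8](N)[O:4]C`. In the reactant the methoxy oxygen O4 is bonded to C9, which also carries a terminal methylene group and is joined to C5. C5 is doubly bonded to N8, and N8 bears an amino group. In the product O4 is attached to N8. Two bonds are exchanged as drawn: C9-O4 breaks and O4-N8 forms. Along the backbone, C5-N8 drops to a single bond and C9-C5 rises to a double bond, so that C9 becomes the middle carbon of an allene. The reacting atoms C9, C5, N8 and O4 form a ring of four atoms at the transition state.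

From these structures the forecaster reasoned that the methoxy group would have to migrate across a four-centre array. It reasoned that a shift of this kind should be electronically disfavoured, so that the barrier should be very high. The forecaster argued that the lone pairs of the migrating oxygen would offer no help. It also expected the product to lie considerably above the reactant, since a carbon-oxygen bond would be traded for a weaker nitrogen-oxygen bond and cumulated double bonds would be created. In the forecaster's view the amino nitrogen on N8 would repel the incoming oxygen. The forecaster concluded that the oxygen would be almost detached from C9 at the saddle point. It therefore expected a late transition state, with the carbon-oxygen bond stretched beyond its reactant length. The oxygen-nitrogen distance was expected to be short already but not yet at its final value.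

The geometry is taken up before the energy. In the optimised reactant the breaking bond starts from a C9-O4 distance of 1.36 Å at the reactant end of the path. The saddle point, characterised by a single imaginary frequency of 504i cm-1, shows a C9-O4 distance of 2.09 Å at the transition state. On this breaking bond, the forecast of 2.10 Å for C9-O4 came out 0.01 Å too long, which counts as a hit. The other side of the ring is the contact between oxygen and nitrogen, for which the calculation finds an O4-N8 distance of 2.03 Å, to be set beside an O4-N8 distance of 1.43 Å at the product end of the path. The blind forecast of 1.90 Å for O4-N8 at the transition state came out 0.13 Å too short, which counts as a hit.

Distances alone leave open how much bonding remains, and for that question bond orders are Wiberg bond orders in the IAO basis and charges are IAO charges, at B3LYP-D3(BJ)/def2-SVP. The oxygen is bound on its two sides with a bond order of 0.32 for C9-O4 at the transition state and a bond order of 0.39 for O4-N8. The backbone of the ring has a bond order of 1.20 for C5-N8 and a bond order of 1.61 for C9-C5. Expressed as progress, C9-O4 stands at 70% of its change in bond order, while O4-N8 stands at 43% of its change in bond order. In the calculation C9-O4 is further along than O4-N8 at the transition state, and the path has a single stage. The motion along the imaginary mode is divided in a like sense: C9-O4 makes up 79% of the stretching of the two forming and breaking bonds in the imaginary mode. The charge carried by the migrating oxygen goes from -0.35 e on O4 at the reactant end of the path to -0.47 e on O4 at the transition state. Over both exchanged bonds, the two forming and breaking bonds have made 56% of their change in bond order on average. Regarding the place of the saddle point along the path, the blind forecast that the transition state would be late does not hold: the transition state is central.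

What remains is the height of the saddle point and of the product. For these, energies are given in electronic energy at ωB97M-V/def2-TZVP//B3LYP-D3(BJ)/def2-SVP in the gas phase, unless something else is named, and a barrier is counted from the minimum at the reactant end of the path. The allenic product is reached with a reaction energy in electronic energy between the minima at the two ends of the path at ωB97M-V/def2-TZVP//B3LYP-D3(BJ)/def2-SVP in the gas phase that comes to 49.6 kcal/mol. The migration itself carries a barrier of 90.0 kcal/mol in electronic energy above the minimum at the reactant end of the path at ωB97M-V/def2-TZVP//B3LYP-D3(BJ)/def2-SVP in the gas phase. For this quantity, the blind forecast of 58.0 kcal/mol for the barrier in electronic energy above the minimum at the reactant end of the path at ωB97M-V/def2-TZVP//B3LYP-D3(BJ)/def2-SVP in the gas phase came out 32.0 kcal/mol too low.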